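Here is the step on the board: `COCc1cccc(-[c:7]2[n:8][s:2][c:3](=O)[o:1]2)c1>>COCc1cccc([C:7]#[N+:8][S-:2])c1.O=[C:3]=[O:1]`.

Two bonds have to break, C7-O1 and S2-C3, and the drawing shows no bond forming between atoms that were apart. We read the left side of the board next. The ring of `COCc1cccc(-[c:7]2[n:8][s:2][c:3](=O)[o:1]2)c1` has five atoms: C7, N8, S2, C3 and O1. C7 carries the benzene ring, with the methoxymethyl group meta to that link, and C3 carries the oxygen outside the ring. On the right, C7-N8 is drawn as a triple bond, and S2 stays on N8, with a formal negative charge on S2 and a formal positive charge on N8. C3-O1 gains double-bond character, and C3 leaves with both its oxygens.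

The step drawn here, read from left to right, is a loss of carbon dioxide from a 1,3,4-oxathiazol-2-one to a nitrile sulfide.

We locate the saddle point and the minima on both sides at B3LYP-D3(BJ)/def2-SVP, and each other level on our board is a single point on those geometries. For the numbers to come, energies are given in electronic energy at B3LYP-D3(BJ)/def2-SVP in the gas phase, unless something else is named, and a barrier is counted from the reactant at its lowest located minimum. What does it cost to reach the saddle point from the ring? How far does that number differ from level to level?

We take the basis set on its own to begin with: going from B3LYP-D3(BJ)/def2-SVP to B3LYP-D3(BJ)/6-31G(d)//B3LYP-D3(BJ)/def2-SVP, in electronic energy in the gas phase, moves the barrier, counted from the reactant at its lowest located minimum, by 0.4 kcal/mol, which counts as about the same. Now the functional and the basis set both change: going from B3LYP-D3(BJ)/def2-SVP to M06-2X/6-311+G(d,p)//B3LYP-D3(BJ)/def2-SVP, in electronic energy in the gas phase, raises the barrier, counted from the reactant at its lowest located minimum, by 4.2 kcal/mol.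

Now the barriers themselves, in that order of levels, with the geometry's own level at the head: on the geometries optimised at B3LYP-D3(BJ)/def2-SVP, the saddle point's and those of the minima on both sides, the barrier in electronic energy above the reactant at its lowest located minimum in the gas phase comes to 33.6 kcal/mol at B3LYP-D3(BJ)/def2-SVP, 34.1 kcal/mol at B3LYP-D3(BJ)/6-31G(d) and 37.9 kcal/mol at M06-2X/6-311+G(d,p).

And what separates the ring from the two molecules on the right of the drawing? The calculation finds a 14.6 kcal/mol reaction energy in electronic energy between the separate, relaxed molecules of the two sides at B3LYP-D3(BJ)/def2-SVP in the gas phase. Beside that entry we write a 15.1 kcal/mol reaction energy in electronic energy between the separate, relaxed molecules of the two sides at B3LYP-D3(BJ)/6-31G(d)//B3LYP-D3(BJ)/def2-SVP in the gas phase. The closing entry on our board is a 15.5 kcal/mol reaction energy in electronic energy between the separate, relaxed molecules of the two sides at M06-2X/6-311+G(d,p)//B3LYP-D3(BJ)/def2-SVP in the gas phase.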